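Step to keep on file: `C/[N+:9]([CH2-:3])=[CH:8]\C#N.COC(=O)[CH:7]=[CH2:2]>>COC(=O)[C@H:7]1[CH2:3][N:9](C)[C@H:8](C#N)[CH2:2]1`. As drawn, from left to right, this step is a 1,3-dipolar cycloaddition of an azomethine ylide to an alkene.

Two bonds have to be made, C8-C2 and C3-C7, and none has to be broken as drawn. C2-C7 and C8-N9 each drop to a single bond. Each new bond joins a carbon of the ylide to a carbon of the alkene.

The ylide `[CH2-:3]/[N+:9](C)=[CH:8]/C#N` has three atoms in play: C3, N9 and C8, with C3 and C8 as the two ends of that unit. C3 is a methylene end carrying the formal negative charge. N9 carries the formal positive charge and a methyl group; it is joined to C3 by a single bond and to C8 by a double bond. C8 bears one hydrogen and the cyano group.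

The alkene `[CH2:2]=[CH:7]C(=O)OC` is methyl acrylate. C2 is its unsubstituted methylene end, and C7 bears one hydrogen and the methyl ester group, attached through the carbonyl carbon. Across the two new bonds the pairing is this: the cyano-bearing C8 goes to the methylene end C2, and the methylene end C3 goes to the ester-bearing C7. The cyano group and the ester group take part in no bond change as drawn. The transition state of this step has the shape exo, with the ester carbonyl group s-cis to the reacting C2-C7 double bond.

The product `COC(=O)[C@@H:7]1[CH2:2][C@@H:8](C#N)[N:9](C)[CH2:3]1` is a five-membered ring of C2, C7, C3, N9 and C8 with no formal charges: a pyrrolidine with the methyl group on N9, the cyano group on C8 and the ester group on C7, and with C7 and C8 now stereocentres.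

On geometries from B3LYP-D3(BJ)/def2-SVP throughout: electronic energies in the gas phase, with barriers from the complex of the two partners. Counted from the separated molecules this step's barrier at B3LYP/def2-SVP is 1.0 kcal/mol: the two first bind to a complex 1.6 kcal/mol below them, and it is from that complex that the climb to the saddle point starts; so the barriers here count from it. Keep basis-set superposition in mind: with a double-zeta basis, partners that sit close use each other's basis functions, so the complex and the saddle point both come out a few kcal/mol too low relative to the separated molecules. This step's barrier reads 2.6 kcal/mol at B3LYP/def2-SVP and 1.3 kcal/mol at B3LYP-D3(BJ)/def2-SVP, a move by -1.3 kcal/mol. The class's own record, 308 steps computed alike: a median move of -2.1 kcal/mol, eight of ten from -3.2 kcal/mol to -1.3 kcal/mol: this step lies at the upper edge of that span. Add the class's median to a barrier at B3LYP/def2-SVP: in eight of ten or more of these steps the sum lay within 1.1 kcal/mol of the barrier at B3LYP-D3(BJ)/def2-SVP; on a next step of the class allow for as much. For this step too the sum came within the allowance: 0.5 kcal/mol, 0.8 kcal/mol from its barrier at B3LYP-D3(BJ)/def2-SVP; with nothing added the two barriers lie 1.3 kcal/mol apart; this step is one of the 308 steps counted.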